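In the reactant `C[CH:5](C)[N+:4](C)(C)/C=[C-:9]/N`, N4 carries a formal positive charge and four carbon substituents: an isopropyl group attached through C5, two methyl groups and an alkene carbon. That alkene carbon is double-bonded to C9, which carries a formal negative charge and an amino group. The reaction as drawn is `C[CH:5](C)[N+:4](C)(C)/C=[C-:9]/N>>C[CH:5](C)/[C:9](N)=C\[N:4](C)C`. The new bond is C5-C9, and C5-N4 is lost in the same step. The isopropyl group thus passes from nitrogen to carbon, and the product has neither formal charge: C9 bears the isopropyl and amino groups, while N4 keeps its two methyl groups as a neutral amine nitrogen.

The saddle point of this step and the minima on both sides were optimised at B3LYP-D3(BJ)/def2-SVP, and every other level named here is a single point on those geometries. How high is the barrier at the level of the geometries? What do the two single points give for the same saddle point, and how far and in which direction do their values lie from the first number? Barriers are counted from the minimum at the reactant end of the path; unless something else is named they are given in electronic energy, in the gas phase, at B3LYP-D3(BJ)/def2-SVP. The climb from the reactant comes out as a 30.6 kcal/mol barrier in electronic energy above the minimum at the reactant end of the path at B3LYP-D3(BJ)/def2-SVP in the gas phase. One single point on these structures gives a 39.8 kcal/mol barrier in electronic energy above the minimum at the reactant end of the path at M06-2X/def2-TZVP//B3LYP-D3(BJ)/def2-SVP in the gas phase. The other single point gives a 38.9 kcal/mol barrier in electronic energy above the minimum at the reactant end of the path at ωB97M-V/def2-TZVP//B3LYP-D3(BJ)/def2-SVP in the gas phase.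

Now the reaction energies, with the levels in the same order. For the transfer of the isopropyl group from N4 to C9, the calculation arrives at a reaction energy of -61.3 kcal/mol in electronic energy between the minima at the two ends of the path at B3LYP-D3(BJ)/def2-SVP in the gas phase. One single point yields a reaction energy of -56.4 kcal/mol in electronic energy between the minima at the two ends of the path at M06-2X/def2-TZVP//B3LYP-D3(BJ)/def2-SVP in the gas phase. The other yields a reaction energy of -56.5 kcal/mol in electronic energy between the minima at the two ends of the path at ωB97M-V/def2-TZVP//B3LYP-D3(BJ)/def2-SVP in the gas phase.

There is still the question of the size and direction of each shift at this one saddle point. Taking the single points in the same order, set against B3LYP-D3(BJ)/def2-SVP, M06-2X/def2-TZVP//B3LYP-D3(BJ)/def2-SVP raises the barrier, counted from the minimum at the reactant end of the path, by 9.2 kcal/mol, both in electronic energy in the gas phase. For the other single point, set against B3LYP-D3(BJ)/def2-SVP, ωB97M-V/def2-TZVP//B3LYP-D3(BJ)/def2-SVP raises the barrier, counted from the minimum at the reactant end of the path, by 8.3 kcal/mol, both in electronic energy in the gas phase.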